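`C[Se@@:6](=[O:1])[C@:7](C)(CCc1ccco1)[CH3:4]`

Se6 carries a methyl group and the doubly bonded oxygen O1. Its third neighbour, C7, is a saturated carbon with three carbon substituents: a methyl group, the methyl carbon C4, and a two-carbon chain that ends in a furan ring. One of the hydrogens on C4 is named H4. The step as drawn is `C[Se@@:6](=[O:1])[C@:7](C)(CCc1ccco1)[CH3:4]>>C[Se:6][OH:1].C[C:7](CCc1ccco1)=[CH2:4]`.

As drawn, from left to right, this step is a selenoxide syn elimination.

Reading the two sides against each other, H4 leaves C4 and ends on O1. H4-O1 forms, H4-C4 breaks and C7-Se6 breaks, C4-C7 rises to a double bond, and Se6-O1 drops to a single bond. C4 and Se6 both sit on C7, and O1 sits on Se6, so H4 moves between atoms that are joined through C7 and Se6. On the right, O1 stays on Se6 and carries H4, and Se6 keeps its methyl group. The second fragment holds C4, C7, the methyl group and the chain. Nothing on the furan ring carries a label, and the chain from C7 to that ring appears unchanged on the right.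

Now to the path itself. Unless something else is named, an energy here is an electronic energy at B3LYP-D3(BJ)/def2-SVP in the gas phase and a barrier is counted from the minimum at the reactant end of the path. Bond orders are Wiberg bond orders in the IAO basis. For H4 and for C7-Se6, 1% into the stretch of the path in which the bonds change, the electronic energy at B3LYP-D3(BJ)/def2-SVP in the gas phase stands at 5.1 kcal/mol above the minimum at the reactant end of the path; H4-O1 is 1.99 Å long (bond order 0.05), H4-C4 is 1.11 Å long (0.90), C7-Se6 is 2.20 Å long (0.72).

Where does the transition state lie on the stretch in which the bonds change? 57% of the stretch of the path in which the bonds change lies before the transition state.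

How far have the forming and breaking bonds come at that transition state? The three forming and breaking bonds have made 48% of their change in bond order at the transition state, on average: by that measure (under 40% early, over 60% late) it is central; where it lies on the way, in per cent of the stretch, is another measure.

How high does that transition state stand? The calculation gives a barrier of 17.3 kcal/mol at B3LYP-D3(BJ)/def2-SVP in the gas phase, in electronic energy, above the minimum at the reactant end of the path. Beside it stands a barrier of 25.9 kcal/mol at ωB97M-V/def2-TZVP//B3LYP-D3(BJ)/def2-SVP in the gas phase, in electronic energy, above the minimum at the reactant end of the path.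

Do the two bonds at H4 change together or one after the other? Along the path H4-C4 and H4-O1 change together. For these two bonds, H4-C4 is half changed at 57% of the stretch of the path in which the bonds change, and H4-O1 is half changed at 58% of that stretch.

And where is C7-Se6 half changed? C7-Se6 is half changed at 56% of that stretch. Along the path the bonds change in one stage.

For H4 and C7-Se6 again, 98% into the stretch of the path in which the bonds change, the electronic energy at B3LYP-D3(BJ)/def2-SVP in the gas phase stands at 2.8 kcal/mol above the minimum at the reactant end of the path; H4-O1 is 0.99 Å long (bond order 0.80), H4-C4 is 1.91 Å long (0.07), C7-Se6 is 2.90 Å long (0.07).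

From the point at 98% of that stretch the energy has 7.2 kcal/mol yet to fall to the minimum at the product end of the path. The step has a reaction energy of -4.4 kcal/mol at B3LYP-D3(BJ)/def2-SVP in the gas phase, in electronic energy, between the minima at the two ends of the path.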